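Both sides of this step hold the same atoms in the same bonds: `c12[CH2:3][N:4]([C:6]([N:5](C)[CH3:1])=[O:2])[CH2:7]c1n(nc2NC(=O)c1ccccc1)C(=O)C`. Two fused five-membered rings form the core, a pyrazole and a second ring that holds N4 between the methylene groups C7 and C3. The pyrazole carries an acetyl group on one nitrogen and a benzoylamino group on a carbon. C7 hangs on the ring carbon bonded to the acetylated nitrogen, and C3 hangs on the ring carbon bonded to the carbon with the benzoylamino group. N4 carries the carbonyl carbon C6, which bears O2 and N5, and N5 carries the methyl group C1 and a second methyl group. What happens here is a turn around the carbon-nitrogen bond of a urea. The turning unit is C6 with O2, N5 and both methyl groups, swinging on the C6-N4 axis against the fused frame. A neural network potential named OrbMol v2 produced structures and energies.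

The drawing leaves several matters open. Which flank of N4 keeps company with O2 at each end of the turn? How far does the C6-N4 bond stretch on the way? Does N4 stay as it is, or does it fold? What happens at N5, the other nitrogen of the urea? What does the climb cost, and do the two end forms differ in energy?

The side of O2 is held by C7 in the form it leaves and by C3 in the form it reaches. Each flank has its own torsion, read from O2. The torsion angle O2-C6-N4-C7 is about 0° in the form it leaves, 65° in the transition structure and about 145° in the form it reaches. At the saddle point the torsion O2-C6-N4-C3 comes to -61°; it is about -145° in the form it leaves and about 0° in the form it reaches. At the transition state C7 and C3 straddle the carbonyl plane and lean toward O2. Attention then passes to the bonds at the carbonyl carbon. In the form it leaves C6-N4 is 1.38 Å, at the saddle point 1.44 Å, in the form it reaches 1.38 Å. C6-O2 stays at 1.22 Å throughout. The ring nitrogen takes part in the motion as well. The sum of the three bond angles at N4 goes from 350° in the form it leaves to about 335° in the transition structure and to 352° in the form it reaches. The dimethylamino end of the urea has its own course through the turn. At the transition state the departure from flat about C6-N5 comes to about 0°; it is about 5° in the form it leaves and about 10° in the form it reaches. OrbMol v2 was fitted to ωB97M-V in def2-TZVPD. With the shape settled at all three points, the energies remain.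

The zero is the starting form, in gas-phase electronic energy. The turn requires a climb of 7.5 kcal/mol to the saddle point. The barrier rests on a single starting conformer. The end minus the start is 0.9 kcal/mol, too little to call one the lower. Only one of the two ways over the top was calculated.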